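At the reactant end nothing has changed yet, and there are two molecules to look at. One is `[H]/[N:8]=[N:2]/[C:9]1(C)C[C:4]1=C`, a three-membered carbon ring. Its ring atom C9 carries a methyl group and the diazene unit, in which N2 is bonded to C9 and doubly bonded to N8, and N8 holds a hydrogen. The neighbouring ring atom C4 carries the double bond to a methylene group outside the ring. The other molecule is dihydrogen, `[H][H]`.

The product is `C=[CH:4]C/[C:9](C)=[N:2]\[NH2:8]`, an open chain. Reading the two drawings against each other gives the list of changes. Ha-Hb breaks. C4-Hb forms, and N8-Ha forms, so each hydrogen atom goes to a different end of the chain N8, N2, C9, C4. C9-C4 breaks, and that opens the small ring. N8-N2 drops to a single bond, and C9-N2 rises to a double bond. The whole reaction is `[H]/[N:8]=[N:2]/[C:9]1(C)C[C:4]1=C.[H][H]>>C=[CH:4]C/[C:9](C)=[N:2]\[NH2:8]`. The reacting atoms Hb, Ha, N8, N2, C9 and C4 close a ring of six atoms at the transition state.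

That leaves several things open. Do the two hydrogens arrive as a pair, or one by one? Does the small ring open while they arrive, or on its own schedule? Where on the path does the top of the hill sit, and how high is it?

Two conventions are needed for what comes: the charges are IAO charges and the bond orders are of Wiberg's kind, in the IAO basis, and energies are given in electronic energy at B3LYP-D3(BJ)/def2-SVP in the gas phase, unless something else is named, and a barrier is counted from the complex of the two partners.

The place to start looking is the gap between dihydrogen and its two landing sites, C4 and N8, with an eye on the ring bond. 3% into the stretch of the path in which the bonds change, the electronic energy at B3LYP-D3(BJ)/def2-SVP in the gas phase stands at 17.5 kcal/mol above the complex of the two partners; C4-Hb is 2.00 Å long (bond order 0.06), N8-Ha is 1.89 Å long (0.06), Ha-Hb is 0.78 Å long (0.89), C9-C4 is 1.53 Å long (0.90).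

The next thing to follow is the pair of new bonds to hydrogen. On their timing, along the path C4-Hb and N8-Ha change together. The ring bond is a separate matter, and here along the path C4-Hb changes before C9-C4; likewise, along the path N8-Ha changes before C9-C4. As for the overall shape, along the path the bonds change in one stage.

Where is the top? In the calculation the transition state comes at 36% of the stretch of the path in which the bonds change, and judged by how far the bond changes have come, the transition state is early. The climb to that point comes out as a barrier in electronic energy above the complex of the two partners at B3LYP-D3(BJ)/def2-SVP in the gas phase that comes to 33.3 kcal/mol. A single-point energy on the same geometries yields a barrier in electronic energy above the complex of the two partners at ωB97M-V/def2-TZVP//B3LYP-D3(BJ)/def2-SVP in the gas phase that comes to 42.9 kcal/mol.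

Beyond the top, the hydrogens and the three-membered ring are again the things to watch, now close to the product end. How long is the old ring bond there, and what is left of dihydrogen? 94% into the stretch of the path in which the bonds change, the electronic energy at B3LYP-D3(BJ)/def2-SVP in the gas phase stands at 27.5 kcal/mol below the complex of the two partners; C4-Hb is 1.09 Å long (bond order 0.92), N8-Ha is 1.02 Å long (0.90), Ha-Hb is 1.70 Å long (0.01), C9-C4 is 1.92 Å long (0.19).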